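Student: When someone quotes the barrier of this cycloaddition, which number do they mean?

Tutor: Let us begin with the structures. The diene `[CH2:9]=[CH:3][C:7](=[CH2:6])F` carries a fluorine on C7, an inner carbon, and its methylene ends are C6 and C9. The alkene partner `[CH2:8]=[CH:2]C(=O)OCC#N` has an ester group on C2, and the alcohol part of that ester bears a cyano group; C8 is its free methylene end. C9-C8 forms and C6-C2 forms, closing a ring of six atoms. C3-C7 rises to a double bond, while C9-C3, C7-C6 and C8-C2 each drop to a single bond. The product is `N#CCOC(=O)[C@@H]1CCC=C(F)C1`.

The forecaster reasoned that the ester and its cyano group would make the alkene a good acceptor. It thought that fluorine would leave the diene close to the parent in reactivity. It expected the exo arrangement and the regiochemistry to cost something beyond the best route. For the reaction energy, the forecaster argued that trading two pi bonds for two sigma bonds should decide the matter.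

Now an energy is needed, and with it a convention: the level is ωB97M-V/def2-TZVP//B3LYP-D3(BJ)/def2-SVP in the gas phase and the energies are given in electronic energy, unless something else is named; a barrier is counted from the separated molecules. For the saddle point the calculation finds a barrier of 17.3 kcal/mol in electronic energy above the separated molecules at ωB97M-V/def2-TZVP//B3LYP-D3(BJ)/def2-SVP in the gas phase. On that number, the blind forecast of 20.5 kcal/mol for the barrier in electronic energy above the separated molecules at ωB97M-V/def2-TZVP//B3LYP-D3(BJ)/def2-SVP in the gas phase lies 3.2 kcal/mol over the calculated value. The blind forecast of -40.0 kcal/mol for the reaction energy in electronic energy between the separate, relaxed molecules of the two sides at ωB97M-V/def2-TZVP//B3LYP-D3(BJ)/def2-SVP in the gas phase lies 7.3 kcal/mol over the calculated value.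

From here only the kind of energy changes. Zero-point energy is the vibrational energy that a molecule keeps even in its lowest state. Once it is included, going from electronic energy to electronic energy with zero-point energy at B3LYP-D3(BJ)/def2-SVP in the gas phase raises the barrier, counted from the separated molecules, by 1.7 kcal/mol. Next comes the enthalpy: going from electronic energy to enthalpy at B3LYP-D3(BJ)/def2-SVP in the gas phase moves the barrier, counted from the separated molecules, by 0.9 kcal/mol, which counts as about the same. The harmonic free energy is another matter, and the result is a barrier of 32.0 kcal/mol in free energy (harmonic, 1 atm) above the separated molecules at ωB97M-V/def2-TZVP//B3LYP-D3(BJ)/def2-SVP in the gas phase. With the low modes treated after Grimme, the same saddle point has a barrier of 32.8 kcal/mol in free energy (low modes after Grimme, 1 atm) above the separated molecules at ωB97M-V/def2-TZVP//B3LYP-D3(BJ)/def2-SVP in the gas phase. Changing the standard state as well leaves a barrier of 30.9 kcal/mol in free energy (low modes after Grimme, 1 M) above the separated molecules at ωB97M-V/def2-TZVP//B3LYP-D3(BJ)/def2-SVP in the gas phase.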